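Trust nothing here that the drawing cannot show. The step as drawn is `C[C:1](C)=[O+:7][O-:5].O=[N+]([O-])c1ccc(C[NH2:2])cc1>>C[C:1](C)([O:7][OH:5])[NH:2]Cc1ccc([N+](=O)[O-])cc1`. On the left, C1 carries two methyl groups and a double bond to O7; O7 bears the formal positive charge, and O5, bonded to it, bears the formal negative one. The partner is a primary amine: N2 holds two hydrogens, H2 among them, and a methylene group that leads to a benzene ring with a nitro group para to that carbon. On the right, C1 holds its two methyl groups, O7 and N2, and the former H2 sits on O5. As drawn, from left to right, this step is an addition of an N-H bond across a carbonyl oxide. Two bonds form, C1-N2 and O5-H2, and one breaks, N2-H2. C1-O7 drops to a single bond.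

The drawing gives the two ends; the way between them has to come from the calculation, and its terms need stating. The level here is B3LYP-D3(BJ)/def2-SVP in the gas phase and the kind of energy electronic energy, save where another is named; a barrier is measured from the complex of the two partners. Bond orders are Wiberg bond orders in the IAO basis and charges are IAO charges.

Take the atoms at the heart of the change, C1, N2, O5 and H2: where do they stand on the climb? 25% of the way along the stretch of the path in which the bonds change the electronic energy at B3LYP-D3(BJ)/def2-SVP in the gas phase lies 5.4 kcal/mol above the complex of the two partners; C1-N2 measures 2.13 Å (bond order 0.29), O5-H2 measures 1.86 Å (0.10), N2-H2 measures 1.04 Å (0.81). Where, then, does the transition state lie? 29% of the stretch of the path in which the bonds change lies before the transition state. How far have the bond changes come at that saddle point? Judged by how far the bond changes have come at the transition state, 16% on average (under 40% early, over 60% late), the transition state is early; the per cent of the stretch says where it lies on the way, which is another measure. How high is it? The calculation gives a barrier of 5.5 kcal/mol at B3LYP-D3(BJ)/def2-SVP in the gas phase, in electronic energy, above the complex of the two partners. Beside it stands a barrier of 4.8 kcal/mol at ωB97M-V/def2-TZVP//B3LYP-D3(BJ)/def2-SVP in the gas phase, in electronic energy, above the complex of the two partners.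

Which new bond has come further there, C1-N2 or O5-H2? At the transition state, O5-H2 is less advanced than C1-N2. And does C1-N2 stand beyond the bond that must break? At the transition state, C1-N2 is further along than N2-H2. What of the two bonds at H2? At the transition state, N2-H2 and O5-H2 are about equally far along.

Do the bonds change together or one after the other? Along the path C1-N2 changes before O5-H2, and along the path C1-N2 changes before N2-H2. Do the two bonds at H2 part company? Along the path O5-H2 and N2-H2 change together. Where does C1-N2 reach its midpoint, and where O5-H2? C1-N2 is half changed at 47% of the stretch of the path in which the bonds change, and O5-H2 is half changed at 72% of that stretch. The path runs in one stage.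

One test remains for H2: which of N2 and O5 holds it near the close of the stretch? 99% of the way along the stretch of the path in which the bonds change the electronic energy at B3LYP-D3(BJ)/def2-SVP in the gas phase lies 23.0 kcal/mol below the complex of the two partners; C1-N2 measures 1.50 Å (bond order 0.96), O5-H2 measures 1.00 Å (0.74), N2-H2 measures 1.74 Å (0.13). The path goes on beyond the point at 99% of that stretch: the energy there is still 4.5 kcal/mol above the minimum at the product end of the path. The step has a -27.5 kcal/mol reaction energy at B3LYP-D3(BJ)/def2-SVP in the gas phase, in electronic energy, between the minima at the two ends of the path.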